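Let us put the drawing on the board and start with the bonds that have to change: `CC(C)(C)c1ccc([C:6](=[O:2])[SiH3:9])cc1>>CC(C)(C)c1ccc([C:6][O:2][SiH3:9])cc1`. Si9-O2 forms and Si9-C6 breaks. C6-O2 drops to a single bond. Read the two sides slowly. On the left, C6 carries the benzene ring, the silyl group and O2, and O2 has no other neighbour. On the right, the silyl group stands on O2, and C6 is bonded to two neighbours, the ring carbon and O2. At the far end of the ring, the tert-butyl group stays as it is on both sides.

The step drawn here, read from left to right, is a 1,2-shift of silicon from carbon to oxygen in an acylsilane.

So we have three questions for the board. How high is the saddle point between these two minima? What reaction energy separates them? And how far do those numbers differ from one level of theory to another?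

We optimise the saddle point and the minima on both sides at B3LYP-D3(BJ)/def2-SVP, and every other level is a single point on those geometries. One convention for the board: barriers are counted from the reactant at its lowest located minimum; unless something else is named they are given in electronic energy, in the gas phase, at B3LYP-D3(BJ)/def2-SVP.

We take the geometry's own level to begin with, where the calculation has a 34.7 kcal/mol barrier at B3LYP-D3(BJ)/def2-SVP in the gas phase, in electronic energy, above the reactant at its lowest located minimum. Now we change the basis set alone, and the saddle point carries a 32.5 kcal/mol barrier at B3LYP-D3(BJ)/6-31G(d)//B3LYP-D3(BJ)/def2-SVP in the gas phase, in electronic energy, above the reactant at its lowest located minimum. Next we keep the basis set of the optimisation and change the density functional, which gives a 34.6 kcal/mol barrier at PBE0-D3(BJ)/def2-SVP//B3LYP-D3(BJ)/def2-SVP in the gas phase, in electronic energy, above the reactant at its lowest located minimum. A third functional comes to the board with two basis sets. With the first of them we write down a 34.9 kcal/mol barrier at ωB97X-D/6-311+G(d,p)//B3LYP-D3(BJ)/def2-SVP in the gas phase, in electronic energy, above the reactant at its lowest located minimum. With the second we write down a 30.7 kcal/mol barrier at ωB97X-D/def2-TZVP//B3LYP-D3(BJ)/def2-SVP in the gas phase, in electronic energy, above the reactant at its lowest located minimum.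

Now the two minima, taken in the same order of levels. We begin with a 32.8 kcal/mol reaction energy at B3LYP-D3(BJ)/def2-SVP in the gas phase, in electronic energy, between the reactant and the product, each at its lowest located minimum. The change of basis set gives a 31.9 kcal/mol reaction energy at B3LYP-D3(BJ)/6-31G(d)//B3LYP-D3(BJ)/def2-SVP in the gas phase, in electronic energy, between the reactant and the product, each at its lowest located minimum. The change of functional gives a 35.0 kcal/mol reaction energy at PBE0-D3(BJ)/def2-SVP//B3LYP-D3(BJ)/def2-SVP in the gas phase, in electronic energy, between the reactant and the product, each at its lowest located minimum. The third functional gives a 32.4 kcal/mol reaction energy at ωB97X-D/6-311+G(d,p)//B3LYP-D3(BJ)/def2-SVP in the gas phase, in electronic energy, between the reactant and the product, each at its lowest located minimum. Its second basis set gives a 29.5 kcal/mol reaction energy at ωB97X-D/def2-TZVP//B3LYP-D3(BJ)/def2-SVP in the gas phase, in electronic energy, between the reactant and the product, each at its lowest located minimum.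

Let us go back to the barriers and set each one beside the barrier at the geometry's own level. Taking the change of basis set, from B3LYP-D3(BJ)/def2-SVP to B3LYP-D3(BJ)/6-31G(d)//B3LYP-D3(BJ)/def2-SVP the barrier, counted from the reactant at its lowest located minimum, falls by 2.2 kcal/mol; both barriers are in electronic energy in the gas phase. Taking the change of functional, from B3LYP-D3(BJ)/def2-SVP to PBE0-D3(BJ)/def2-SVP//B3LYP-D3(BJ)/def2-SVP the barrier, counted from the reactant at its lowest located minimum, moves by 0.1 kcal/mol, which counts as about the same; both barriers are in electronic energy in the gas phase. For the third functional with its first basis set, from B3LYP-D3(BJ)/def2-SVP to ωB97X-D/6-311+G(d,p)//B3LYP-D3(BJ)/def2-SVP the barrier, counted from the reactant at its lowest located minimum, moves by 0.2 kcal/mol, which counts as about the same; both barriers are in electronic energy in the gas phase. And with its second basis set, from B3LYP-D3(BJ)/def2-SVP to ωB97X-D/def2-TZVP//B3LYP-D3(BJ)/def2-SVP the barrier, counted from the reactant at its lowest located minimum, falls by 4.0 kcal/mol; both barriers are in electronic energy in the gas phase.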